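`CC[S:4]([CH2:8][CH3:7])=[N:9]C(=O)C(OC)OC`

Sulfur S4 of `CC[S:4]([CH2:8][CH3:7])=[N:9]C(=O)C(OC)OC` carries two ethyl groups and a double bond to N9, and N9 carries an acyl group whose carbonyl carbon is joined to a carbon bearing two methoxy groups. Drawn with its labels, the step is `CC[S:4]([CH2:8][CH3:7])=[N:9]C(=O)C(OC)OC>>[CH2:7]=[CH2:8].CC[S:4][NH:9]C(=O)C(OC)OC`. The step drawn here, read from left to right, is a syn elimination of a sulfilimine over five centres, the nitrogen taking the beta hydrogen, giving an alkene and a sulfenamide. One ethyl group reacts: its methylene carbon C8 is bonded to S4, and its methyl carbon C7 carries H7, the hydrogen that moves. N9 bears no hydrogen in the reactant. The H7-C7 bond breaks and the H7-N9 bond forms, taking H7 from carbon to nitrogen. The C8-S4 bond breaks, which detaches the two carbons from sulfur. The C7-C8 bond rises to a double bond, and these two carbons leave as ethene, `[CH2:7]=[CH2:8]`. In the other product, `CC[S:4][NH:9]C(=O)C(OC)OC`, S4 bears one ethyl group and a single bond to N9, and N9 now bears the former H7. The geometries come from B3LYP-D3(BJ)/def2-SVP; the barriers, electronic energies in the gas phase, count from the reactant at its lowest located minimum. The barrier of this step: 25.0 kcal/mol at B3LYP/def2-SVP; 22.7 kcal/mol at B3LYP-D3(BJ)/def2-SVP; the move, -2.3 kcal/mol. In its class 95 steps are computed alike, median move 0.0 kcal/mol; eight of ten moves range from -0.8 kcal/mol to +0.8 kcal/mol: this step lies under the lower end of that span. The class's median move, 0.0 kcal/mol, is slight, and the allowance is what counts; take the barrier at B3LYP/def2-SVP of a next step computed alike and add the median of its class; the barrier at B3LYP-D3(BJ)/def2-SVP should lie within 0.8 kcal/mol of that: for eight of ten or more of the counted steps the allowance was enough. Taken as it is, this step's barrier at B3LYP/def2-SVP misses the one at B3LYP-D3(BJ)/def2-SVP by 2.3 kcal/mol; the median puts the sum at 25.0 kcal/mol, a distance of 2.3 kcal/mol: outside the allowance. This step is itself among the 95 steps counted. With the geometries unchanged, a better level, ωB97M-V/def2-TZVP, gives this step a barrier of 34.4 kcal/mol.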